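The question is what barriers the four cycloaddition paths of this nitrone and this alkene have, and what goes along with the barrier.

In `CC(=O)/[CH:5]=[N+:3](/C)[O-:7]`, C5 bears an acetyl group and a hydrogen and is doubly bonded to N3. N3 carries a methyl group and O7, with a positive formal charge on N3 and a negative one on O7. In `C[C:6](C)=[CH:1]C(F)(F)F`, C6 bears two methyl groups and is doubly bonded to C1, which bears a trifluoromethyl group and a hydrogen. One of the paths is drawn as `CC(=O)/[CH:5]=[N+:3](/C)[O-:7].C[C:6](C)=[CH:1]C(F)(F)F>>CC(=O)[C@@H:5]1[N:3](C)[O:7][C@@H:1](C(F)(F)F)[C:6]1(C)C`.

Two bonds form on every path, C5-N3 drops to a single bond, and C1-C6 drops to a single bond. Each product holds a five-membered ring of C5, N3, O7 and the two alkene carbons. The fork lies in how the alkene is joined. With the trifluoromethyl-bearing carbon at carbon, C5-C1 forms and O7-C6 forms. With the trifluoromethyl-bearing carbon at oxygen, C5-C6 forms and O7-C1 forms. Each joining comes as endo or exo: in the endo form the trifluoromethyl group points to the side of the dipole's middle atom, in the exo form away from it. That makes four paths: the endo trifluoromethyl-bearing carbon at oxygen path to `CC(=O)[C@@H]1N(C)O[C@@H](C(F)(F)F)C1(C)C`, the exo trifluoromethyl-bearing carbon at carbon path to `CC(=O)[C@H]1[C@@H](C(F)(F)F)C(C)(C)ON1C`, the exo trifluoromethyl-bearing carbon at oxygen path to `CC(=O)[C@@H]1N(C)O[C@H](C(F)(F)F)C1(C)C`, and the endo trifluoromethyl-bearing carbon at carbon path to `CC(=O)[C@@H]1[C@@H](C(F)(F)F)C(C)(C)ON1C`.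

The forecaster reasoned that the acetyl group would concentrate the dipole's empty orbital on C5. The forecaster reasoned that the two methyl groups would push the alkene's filled orbital toward C1. The main orbital match should then be C5 with C1. The forecaster expected that both paths with the trifluoromethyl-bearing carbon at carbon would lie below both paths with it at oxygen. The forecaster expected that exo would lie below endo within each pair. The forecaster argued that an endo trifluoromethyl group would press on the methyl group of N3 and on the acetyl group, but was mistaken about the acetyl group, which in this Z nitrone lies on the exo side. The forecaster expected that the endo path at oxygen would have the highest barrier of the four.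

Unless something else is named, barriers are counted from the separated molecules and given in electronic energy, in the gas phase, at ωB97M-V/def2-TZVP//B3LYP-D3(BJ)/def2-SVP. The blind forecast that the barriers would rise in the order the exo trifluoromethyl-bearing carbon at carbon path, the endo trifluoromethyl-bearing carbon at carbon path, the exo trifluoromethyl-bearing carbon at oxygen path and the endo trifluoromethyl-bearing carbon at oxygen path does not hold: in rising order of the barrier in electronic energy above the separated molecules at ωB97M-V/def2-TZVP//B3LYP-D3(BJ)/def2-SVP in the gas phase: the endo trifluoromethyl-bearing carbon at carbon path, 11.3 kcal/mol; the exo trifluoromethyl-bearing carbon at carbon path, 16.1 kcal/mol; the endo trifluoromethyl-bearing carbon at oxygen path, 17.8 kcal/mol, and the exo trifluoromethyl-bearing carbon at oxygen path, 17.9 kcal/mol, about the same.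

The endo trifluoromethyl-bearing carbon at carbon path is favoured over the exo trifluoromethyl-bearing carbon at carbon path, of the paths computed. In the calculation, the barrier in electronic energy above the separated molecules at ωB97M-V/def2-TZVP//B3LYP-D3(BJ)/def2-SVP in the gas phase of the endo trifluoromethyl-bearing carbon at carbon path lies 4.8 kcal/mol below that of the exo trifluoromethyl-bearing carbon at carbon path. Beside the endo path at oxygen, the barrier in electronic energy above the separated molecules at ωB97M-V/def2-TZVP//B3LYP-D3(BJ)/def2-SVP in the gas phase of the endo trifluoromethyl-bearing carbon at carbon path lies 6.5 kcal/mol below that of the endo trifluoromethyl-bearing carbon at oxygen path. Beside the exo path at oxygen, the barrier in electronic energy above the separated molecules at ωB97M-V/def2-TZVP//B3LYP-D3(BJ)/def2-SVP in the gas phase of the endo trifluoromethyl-bearing carbon at carbon path lies 6.6 kcal/mol below that of the exo trifluoromethyl-bearing carbon at oxygen path.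

For the transition states, the charges are IAO charges and the bond orders are of Wiberg's kind, in the IAO basis, at B3LYP-D3(BJ)/def2-SVP. At the transition state of the endo trifluoromethyl-bearing carbon at oxygen path, C5-C6 and O7-C1 are about equally far along, and the saddle point has a synchronicity of 0.98 at the transition state of the endo trifluoromethyl-bearing carbon at oxygen path. On average the two forming bonds stand at 43% of their change in bond order at the transition state of the endo trifluoromethyl-bearing carbon at oxygen path, and the transition state of the endo trifluoromethyl-bearing carbon at oxygen path is central.

The same questions go to the exo path at carbon. O7-C6 and C5-C1 are about equally far along at the transition state of the exo trifluoromethyl-bearing carbon at carbon path, and the optimised structure has a synchronicity of 0.98 at the transition state of the exo trifluoromethyl-bearing carbon at carbon path. On average the two forming bonds stand at 38% of their change in bond order at the transition state of the exo trifluoromethyl-bearing carbon at carbon path, and the transition state of the exo trifluoromethyl-bearing carbon at carbon path is early.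

The exo path at oxygen comes next. At the transition state of the exo trifluoromethyl-bearing carbon at oxygen path, C5-C6 and O7-C1 are about equally far along, and the saddle point has a synchronicity of 0.99 at the transition state of the exo trifluoromethyl-bearing carbon at oxygen path. On average the two forming bonds stand at 42% of their change in bond order at the transition state of the exo trifluoromethyl-bearing carbon at oxygen path, and the transition state of the exo trifluoromethyl-bearing carbon at oxygen path is central.

That leaves the endo path at carbon. At the transition state of the endo trifluoromethyl-bearing carbon at carbon path, O7-C6 and C5-C1 are about equally far along, and the optimised structure has a synchronicity of 0.99 at the transition state of the endo trifluoromethyl-bearing carbon at carbon path. On average the two forming bonds stand at 40% of their change in bond order at the transition state of the endo trifluoromethyl-bearing carbon at carbon path, and the transition state of the endo trifluoromethyl-bearing carbon at carbon path is early.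

Charges come next. The alkene carbons hold -0.25 e on C1 at the transition state of the endo trifluoromethyl-bearing carbon at carbon path and 0.13 e on C6. On the other endo path they hold -0.13 e on C1 at the transition state of the endo trifluoromethyl-bearing carbon at oxygen path and 0.01 e on C6. For the nitrone oxygen, in rising order of the charge on O7 at the transition state: the endo trifluoromethyl-bearing carbon at carbon path, -0.43 e, and the exo trifluoromethyl-bearing carbon at carbon path, -0.42 e, about the same; the endo trifluoromethyl-bearing carbon at oxygen path, -0.38 e, and the exo trifluoromethyl-bearing carbon at oxygen path, -0.38 e, about the same.

Does the charge on O7 at the transition state go along with the barrier here?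

Among the four paths, in every pair that differs in both, the lower barrier in electronic energy above the separated molecules at ωB97M-V/def2-TZVP//B3LYP-D3(BJ)/def2-SVP in the gas phase goes with the more negative charge on O7 at the transition state; in one further pair the barrier differs though that charge does not.

Next come the reaction energies of the four paths. In rising order of the reaction energy in electronic energy between the separate, relaxed molecules of the two sides at ωB97M-V/def2-TZVP//B3LYP-D3(BJ)/def2-SVP in the gas phase: the endo trifluoromethyl-bearing carbon at carbon path, -34.0 kcal/mol; the endo trifluoromethyl-bearing carbon at oxygen path, -30.3 kcal/mol, and the exo trifluoromethyl-bearing carbon at carbon path, -30.2 kcal/mol, about the same; the exo trifluoromethyl-bearing carbon at oxygen path, -29.1 kcal/mol.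

Does the reaction energy go along with the barrier here?

Among the four paths, in every pair that differs in both, the lower barrier in electronic energy above the separated molecules at ωB97M-V/def2-TZVP//B3LYP-D3(BJ)/def2-SVP in the gas phase goes with the lower reaction energy between the separate, relaxed molecules of the two sides; in one further pair the barrier differs though the reaction energy does not.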